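In `ClC=[C:1]=[O:5].O=[C:8]=[CH:2]C(F)(F)F>>O=[C:8]1[O:5]/[C:1](=C/Cl)[C@H:2]1C(F)(F)F` two bonds have to be made, C2-C1 and C8-O5, and none has to be broken outright. C2-C8 drops to a single bond, and C1-O5 drops to a single bond, in the same step.

Where do these atoms stand in the two molecules? One molecule, `[O:5]=[C:1]=CCl`, is a ketene with a chlorine on its end carbon: O5 is the terminal oxygen, and C1 is the middle carbon of the chain. The other, `O=[C:8]=[CH:2]C(F)(F)F`, is a ketene too: C8 is its middle carbon, bound to an oxygen of its own, and C2 is its end carbon, with a hydrogen and the trifluoromethyl group.

What do the new bonds close? Each molecule gives two neighbouring atoms, C1 and O5 from one, C2 and C8 from the other. C2 becomes bound to C1 and O5 to C8, while C2 and C8 stay neighbours and so do C1 and O5, so a ring closes. The product `O=[C:8]1[O:5]/[C:1](=C/Cl)[C@H:2]1C(F)(F)F` is a lactone with a ring of four atoms: C8, O5, C1 and C2.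

What remains outside that ring? C8 keeps its double bond to its own oxygen, so the ring carries a carbonyl group at C8. C1 keeps its double bond to the chlorine-bearing carbon, and this alkene stands outside the ring, drawn with a defined geometry. O5, a terminal atom in the ketene, now lies between C1 and C8. C2 ends with four single bonds, to C1, C8, a hydrogen and the trifluoromethyl group, and it is drawn as a stereocentre.

Energies are electronic, at B3LYP-D3(BJ)/def2-SVP; the barrier is counted from the complex of the two partners; each number in a solvent rests on single points at the gas-phase geometries and is set against the gas phase; 0.5 kcal/mol or less counts as about the same. The calculation finds a barrier of 26.3 kcal/mol in the gas phase for this step.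

In the conductor-like model acetonitrile lowers the barrier by 2.3 kcal/mol and toluene lowers it by 1.3 kcal/mol. In SMD acetonitrile lowers the barrier by 2.4 kcal/mol and toluene lowers it by 1.1 kcal/mol. The conductor-like model and SMD lie within 0.5 kcal/mol of each other in the barrier, for each solvent.

The charges are IAO charges. The labelled atoms are C1 and O5 of the chlorine-bearing ketene and C2 and C8 of the ketene with the trifluoromethyl group, and at them C2-C1 forms, C8-O5 forms, C2-C8 drops to a single bond and C1-O5 drops to a single bond. The labelled atoms bear about as much charge, whatever its sign, at the transition state as at the reactant end of the path. In every 100 steps computed alike whose labelled atoms bear about as much charge, signs aside, at the transition state, acetonitrile in the conductor-like model lowers the barrier in 51, raises it in 16 and leaves it about the same in 33: this step belongs to the 51 with the lower barrier; in SMD acetonitrile lowers this step's barrier.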